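Student: How much does the barrier of this hydrogen-loss step move when the same saddle point is evaluated at other levels?

Tutor: Let us begin with the reactant as drawn, `O=C[CH2:3][C:5](=[O:7])[NH2:6]`. C3 is a methylene carbon that sits between an aldehyde group and the amide carbon C5. C5 carries the carbonyl oxygen O7 and the amino nitrogen N6, and N6 bears H6. C3 bears H3.

Now the products, `[H]/[N:6]=[C:5]1\[O:7][C@H:3]1C=O` and `[H][H]`. H6 and H3 leave as a hydrogen molecule, so C3-H3 breaks, N6-H6 breaks and H6-H3 forms. O7-C3 forms as well, and with C5 joined to both atoms a ring of three atoms closes in the product. In the drawing, C5-O7 drops to a single bond and N6-C5 rises to a double bond. The aldehyde group on C3 is drawn the same on both sides. At the saddle point the reacting atoms form a ring of six atoms: H6, H3, C3, O7, C5 and N6.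

Four bonds are made or broken in the same step, and that leads to the questions. How high is the climb to this saddle point? How many kilocalories separate one level from the next?

A word on conventions: what follows is electronic energy at B3LYP-D3(BJ)/def2-SVP in the gas phase wherever nothing else is named, with each barrier counted from the minimum at the reactant end of the path. The geometries were optimised at B3LYP-D3(BJ)/def2-SVP, and the other two levels are single points on them.

For the climb, the calculation gives this result: with the saddle point and the minima on both sides kept as optimised at B3LYP-D3(BJ)/def2-SVP, the barrier in electronic energy above the minimum at the reactant end of the path in the gas phase comes to 110.0 kcal/mol at B3LYP/def2-SVP, 115.2 kcal/mol at ωB97M-V/def2-TZVP and 108.5 kcal/mol at B3LYP-D3(BJ)/def2-SVP.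

Next come the reaction energies. Without the dispersion term the calculation gives a reaction energy of 76.0 kcal/mol in electronic energy between the minima at the two ends of the path at B3LYP/def2-SVP//B3LYP-D3(BJ)/def2-SVP in the gas phase. With the range-separated functional it gives a reaction energy of 75.4 kcal/mol in electronic energy between the minima at the two ends of the path at ωB97M-V/def2-TZVP//B3LYP-D3(BJ)/def2-SVP in the gas phase. The geometry's own level gives a reaction energy of 76.7 kcal/mol in electronic energy between the minima at the two ends of the path at B3LYP-D3(BJ)/def2-SVP in the gas phase.

Now the shifts of the barrier. As for the dispersion term, at B3LYP-D3(BJ)/def2-SVP, in electronic energy, the D3(BJ) dispersion term lowers the barrier, counted from the minimum at the reactant end of the path, by 1.4 kcal/mol. As for the other functional and basis set, going from B3LYP-D3(BJ)/def2-SVP to ωB97M-V/def2-TZVP//B3LYP-D3(BJ)/def2-SVP, in electronic energy in the gas phase, raises the barrier, counted from the minimum at the reactant end of the path, by 6.7 kcal/mol.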